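`C[C:3](=[O:9])[C:4](C1OCCO1)=[C:1]=[O:6].[CH2:10]=[O:2]>>C[C:3]1=[C:4](C2OCCO2)[C:1](=[O:6])[O:2][CH2:10][O:9]1`

`C[C:3](=[O:9])[C:4](C1OCCO1)=[C:1]=[O:6].FC(F)(F)[CH:10]=[O:2]>>C[C:3]1=[C:4](C2OCCO2)[C:1](=[O:6])[O:2][C@@H:10](C(F)(F)F)[O:9]1`

The two reactions shown share their class: either one, taken from left to right as drawn, is a [4+2] cycloaddition of an alpha-oxoketene with a carbonyl compound to a 1,3-dioxin-4-one.

Both reactions start from the same alpha-oxoketene on the left-hand side. In that molecule, C3 carries a methyl group and a carbonyl oxygen, O9. C4 links C3 to the ketene carbon C1, which ends in O6, and C4 also bears a dioxolane ring. The partner on the left is an aldehyde-type carbonyl, C10 double-bonded to O2: formaldehyde in the hydrogen member, trifluoroacetaldehyde in the trifluoromethyl member.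

The right-hand side of each reaction is one molecule with a new six-membered ring. Going round, the ring reads C3, C4, C1, O2, C10, O9. Two bonds form that the left-hand side lacks: O9-C10 and C1-O2. No pair of atoms bonded on the left comes apart on the right. O9-C3 drops to a single bond, C4-C1 drops to a single bond, and C10-O2 drops to a single bond, while C3-C4 rises to a double bond.

The one changed group stands on C10, which keeps one hydrogen in both reactions. Its other substituent is a second hydrogen in the hydrogen member and a trifluoromethyl group in the trifluoromethyl member. That group sits directly on an atom whose bonds change. On the left, C10 is the carbonyl carbon; on the right, it is the ring carbon between O2 and O9.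

A reaction energy is, for both members, the difference between the separate, relaxed molecules of the two sides, left-hand side subtracted from right-hand side; neither the kind of energy nor the medium changes: each number is an electronic reaction energy in the gas phase; a difference of 1.0 kcal/mol or less is too close to call; above that, the lower reaction energy is the more negative or less positive one; the structures of reactants and products were optimised once, at B3LYP-D3(BJ)/def2-SVP, and both levels use them.

For the reaction energy at M06-2X/def2-TZVP the calculation returns -37.9 kcal/mol for the hydrogen member and -34.5 kcal/mol for the trifluoromethyl member; the difference comes to 3.4 kcal/mol, and the lower value belongs to the hydrogen member.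

The hydrogen member has a reaction energy of -35.5 kcal/mol at ωB97M-V/def2-TZVP, the trifluoromethyl member one of -32.3 kcal/mol: a difference of 3.2 kcal/mol, and the hydrogen member lies lower.

On paper, the trifluoromethyl member's reaction forwards and the hydrogen member's backwards add up to an exchange, whose energy is the trifluoromethyl member's reaction energy less the hydrogen member's.

Between M06-2X/def2-TZVP and ωB97M-V/def2-TZVP the shifts in reaction energy are +2.4 kcal/mol for the hydrogen member, +2.2 kcal/mol for the trifluoromethyl member; the difference between the two changes by 0.2 kcal/mol, from +3.4 kcal/mol to +3.2 kcal/mol.

For 828 counted pairs from 470 reactions of the class, a pair's difference changes by a median of 0.3 kcal/mol, against 1.9 kcal/mol for a reaction energy alone, both as sizes; in eight pairs out of ten the change is 0.5 kcal/mol or less; a lower member is named at M06-2X/def2-TZVP in 571 pairs; at ωB97M-V/def2-TZVP that member stays lower in 531, gives way in none, and the call is too close in 40; this pair is one of the pairs counted for the class.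

On a further pair from this class, the difference at ωB97M-V/def2-TZVP can be put equal to the one at M06-2X/def2-TZVP, a rule that is off by 0.5 kcal/mol or less eight times out of ten; of the 571 ranked pairs the ranking survives in 531; for a single reaction energy the median shift is 1.9 kcal/mol: at least twice a difference's 0.3 kcal/mol; agreement between the two settings is counted; the accuracy of either level is a separate matter.

Held against that rule, this pair's difference changes by 0.2 kcal/mol, within the rule's 0.5 kcal/mol; at M06-2X/def2-TZVP as at ωB97M-V/def2-TZVP, the lower reaction energy belongs to the hydrogen member.

How often such an estimate holds was counted on some computed cases of the class; for further cases it may hold less often.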